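A: The forecaster had the structures, the bonds that change, the level and the medium, and it had no number of the calculation. The step as drawn is `C[C@]1([CH:5]=[O:2])[NH:1][CH2:7]1>>C[C@]1([CH2:5][OH:2])[N:1]=[CH:7]1`.

B: Read the left side for me.

A: The reactant is a three-membered ring of N1, C7 and a quaternary carbon. That quaternary carbon bears a methyl group and an aldehyde group, with C5 double-bonded to O2. H1 stands on N1, and C7 carries two hydrogens, one of them H7.

B: And the right side?

A: The former H1 now stands on O2 and the former H7 on C5, which gives a hydroxymethyl group with two hydrogens on C5. The ring still has three members, and C7 keeps one hydrogen. N1 carries none.

B: So which bonds change?

A: C5-H7 and O2-H1 form, C7-H7 and N1-H1 break, C7-N1 rises to a double bond and C5-O2 drops to a single bond.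

B: What height did the forecaster reason toward?

A: The forecaster reasoned that H7 would have to shift between two carbons sharing one neighbour, along very bent partial bonds. It thought that arrangement would be costly. It judged a hydrogen on an unactivated ring carbon to be of low acidity. From those two points it inferred its figure for the barrier.

B: And the look of the transition state?

A: The forecaster reasoned that trading the carbonyl double bond for a carbon-nitrogen double bond in so small a ring would cost energy. It concluded that the transition state should resemble the product and lie late. It expected C7-H7 to be stretched far and O2-H1 to be nearly complete.

B: What do the energies refer to?

A: Unless something else is named, an energy here is an electronic energy at ωB97M-V/def2-TZVP on geometries from B3LYP-D3(BJ)/def2-SVP in the gas phase, and a barrier is counted from the minimum at the reactant end of the path. The calculation assigns the step a reaction energy in electronic energy between the minima at the two ends of the path at ωB97M-V/def2-TZVP//B3LYP-D3(BJ)/def2-SVP in the gas phase that comes to 21.8 kcal/mol.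

B: How high is the climb?

A: The step has a barrier in electronic energy above the minimum at the reactant end of the path at ωB97M-V/def2-TZVP//B3LYP-D3(BJ)/def2-SVP in the gas phase that comes to 85.9 kcal/mol. The blind forecast of 60.0 kcal/mol for the barrier in electronic energy above the minimum at the reactant end of the path at ωB97M-V/def2-TZVP//B3LYP-D3(BJ)/def2-SVP in the gas phase came out 25.9 kcal/mol too low.

B: What does the structure at the top look like?

A: The reacting atoms form a ring of six atoms there. The optimised structure has a single imaginary frequency of 1104i cm-1, and the path has a single stage.

B: Start with the bond to H7 on the ring carbon.

A: The computed geometry has C7-H7 at 1.10 Å at the reactant end of the path and C7-H7 at 1.75 Å at the transition state. The forecast of 1.45 Å for C7-H7 came out 0.30 Å too short.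

B: And the oxygen end of the other transfer?

A: The path gives O2-H1 at 0.97 Å at the product end of the path and O2-H1 at 1.62 Å at the transition state. The forecast of 1.05 Å for O2-H1 came out 0.57 Å too short.

B: The remaining pair?

A: Those two stand with C5-H7 at 1.28 Å and N1-H1 at 1.10 Å.

B: Which motions carry the imaginary mode?

A: C7-H7 makes up 51% of the stretching of the four forming and breaking bonds in the imaginary mode, and C5-H7 makes up 24% of the stretching of the four forming and breaking bonds in the imaginary mode. O2-H1 makes up 20% of the stretching of the four forming and breaking bonds in the imaginary mode, and N1-H1 makes up 5% of the stretching of the four forming and breaking bonds in the imaginary mode.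

B: What do the bond orders say?

A: The bond orders are of Wiberg's kind, in the IAO basis and the charges are IAO charges, at B3LYP-D3(BJ)/def2-SVP. The bond order of C7-H7 at the transition state, 0.22, is smaller than that of N1-H1, 0.70, and the bond order of O2-H1 at the transition state, 0.19, is smaller than that of C5-H7, 0.64.

B: What about the carbonyl atoms?

A: The oxygen carries -0.39 e on O2 at the reactant end of the path and -0.52 e on O2 at the transition state. Its carbon carries 0.25 e on C5 at the reactant end of the path and 0.07 e on C5 at the transition state.

B: How far has each bond come?

A: C7-H7 stands at 76% of its change in bond order, and C5-H7 stands at 68% of its change in bond order. N1-H1 stands at 22% of its change in bond order, and O2-H1 stands at 20% of its change in bond order. Along the path C7-H7 and C5-H7 change together. The step has a synchronicity of 0.63 at the transition state. The four forming and breaking bonds have made 47% of their change in bond order on average at the transition state. The blind forecast that the transition state would be late does not hold: this is a central transition state.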